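Bonds to make and break, by atom label, come straight from the drawing: `O=[C:8]=[CH2:2].CCO[CH:3]=[CH2:4]>>CCO[C@@H:3]1[CH2:2][C:8](=O)[CH2:4]1`. The step drawn here, read from left to right, is a [2+2] cycloaddition of a ketene with an alkene to a cyclobutanone. C2-C3 and C8-C4 are the two new bonds, and C2-C8 and C4-C3 each drop to a single bond. In the ketene, C8 carries the oxygen as a carbonyl group and is double-bonded to C2, a methylene end. The partner is ethyl vinyl ether: C3 carries the ethoxy group and one hydrogen, and its double bond runs to C4, also a methylene end. C2-C3 joins the ketene's methylene end to the carbon bearing the ethoxy group. C8-C4 joins the carbonyl carbon to the ether's methylene end. The product is a four-membered ring of C2, C3, C4 and C8, with the ketone carbon C8 between C2 and C4. As its zero a barrier has the separated molecules; one level serves throughout, B3LYP-D3(BJ)/def2-SVP, and the energies are electronic; the structures are the gas-phase ones throughout, and a solvent model is laid on them in single-point calculations. In the gas phase this step's barrier is 16.9 kcal/mol; in a conductor-like polarizable continuum model of toluene it is 13.9 kcal/mol, and the shift is -3.0 kcal/mol. In the class as counted, 79 steps, the shifts centre on a median of -1.7 kcal/mol, with eight of ten inside -3.1 kcal/mol to -0.9 kcal/mol; this step belongs to those counted and lies within that span. Should a further step of the class come up, take 1.7 kcal/mol off the value in the gas phase, and the result estimates that step's barrier in the conductor-like model of toluene; the margin on that is 1.4 kcal/mol (so far does the span reach from its median); the margin speaks of the shift alone and leaves open whether the continuum model is right; with 1.4 kcal/mol of margin on 1.7 kcal/mol, eight cases of ten share the sign of the shift, while its size runs from -3.1 kcal/mol to -0.9 kcal/mol. On the present step 16.9 kcal/mol less 1.7 kcal/mol comes out at 15.2 kcal/mol; the calculation in the conductor-like model of toluene gives 13.9 kcal/mol, so that 1.3 kcal/mol lies between the two, inside the margin; without the 1.7 kcal/mol of the rule the gap is 3.0 kcal/mol.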